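`O=C1CC[N+:4](=[CH2:5])[N-:3]1.CN(C)[CH:8]=[CH2:2]`

The drawing puts a ring carbonyl right beside N3 and a dimethylamino group on C8: `O=C1CC[N+:4](=[CH2:5])[N-:3]1.CN(C)[CH:8]=[CH2:2]>>CN(C)[C@@H:8]1[CH2:5][N:4]2CCC(=O)[N:3]2[CH2:2]1`. As drawn, from left to right, this step is a 1,3-dipolar cycloaddition of an azomethine imine to an alkene.

One molecule, `[CH2:5]=[N+:4]1CCC(=O)[N-:3]1`, is a five-membered ring of a carbonyl carbon, two methylene carbons, N4 and N3. N3 carries a formal negative charge and is bonded to the carbonyl carbon and to N4. N4 carries a formal positive charge and holds C5, a methylene carbon outside the ring, by a double bond. The other molecule, `[CH2:2]=[CH:8]N(C)C`, is a two-carbon alkene: C8 bears one hydrogen and the dimethylamino group, and C2 is a methylene end. Two bonds form, C5-C8 and N3-C2. C5-N4 drops to a single bond, and C8-C2 drops to a single bond. Both formal charges are gone in the product, `CN(C)[C@@H:8]1[CH2:5][N:4]2CCC(=O)[N:3]2[CH2:2]1`. A new five-membered ring closes there from C8, C5, N4, N3 and C2, and it shares both nitrogens with the starting ring. C8 is a stereocentre in that product.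

Each barrier stands above the separated molecules; the geometries are those optimised in the gas phase, and a solvent model enters by single-point energies on them; barriers are told in electronic energy, at B3LYP-D3(BJ)/def2-SVP. For this step the calculation gives a barrier of 13.5 kcal/mol in the gas phase and of 19.5 kcal/mol in a conductor-like polarizable continuum model of acetonitrile; the shift with the change of medium is +6.0 kcal/mol. In the class as counted, 221 steps, a median shift of +3.0 kcal/mol is found, and a span of +1.4 kcal/mol to +5.1 kcal/mol for eight of ten; this step, itself counted, lies above that span. Should a further step of the class come up, add 3.0 kcal/mol to its barrier in the gas phase to estimate the one in the conductor-like model of acetonitrile, the margin being 2.1 kcal/mol, the span's greatest distance from the median; the margin is on the shift alone, not on how true the continuum model is; more than half of the median shift is margin here (2.1 kcal/mol of 3.0 kcal/mol): the direction carries to a further step, the size much less so. Worked through for this step, 13.5 kcal/mol plus 3.0 kcal/mol equals 16.5 kcal/mol; computed in the conductor-like model of acetonitrile, the barrier is 19.5 kcal/mol, a distance of 3.0 kcal/mol, outside the margin; without the 3.0 kcal/mol of the rule the gap is 6.0 kcal/mol.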